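On seeing `[CH:4]#[N+:3][NH-:1].C[C:6](C)=[CH:7]C(=O)C(F)(F)F>>C[C:6]1(C)[CH:4]=[N:3][NH:1][C@@H:7]1C(=O)C(F)(F)F`, the forecaster thought of a small linear dipole closing a ring across the carbon-carbon double bond of a trifluoromethyl ketone. The step drawn here, read from left to right, is a 1,3-dipolar cycloaddition of a nitrile imine to an alkene. Partner A is `[CH:4]#[N+:3][NH-:1]`, which bears N1, N3 and C4, and partner B is `C[C:6](C)=[CH:7]C(=O)C(F)(F)F`, which bears C6 and C7.

The drawing itself settles the connections. The new ring has five atoms: N1, N3, C4, C6 and C7. C6 carries two methyl groups, and C7 carries one hydrogen and the trifluoromethyl ketone. Two bonds form, C4-C6 and N1-C7. C4-N3 goes from triple to double, and C6-C7 drops to a single bond.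

The forecaster reasoned that the ketone group would pull density out of the alkene and leave C6 as its electrophilic end. Partner A should be the electron-rich side, so its filled orbital should feed the empty orbital of partner B. The forecaster expected the biggest lobe of that empty orbital on C6. It reasoned that C4-C6 should then run ahead of N1-C7. The two methyl groups on C6 should get in the way of C4, and that forming bond should stretch somewhat. The gap between the two lengths should shrink as a result, and both forming bonds should still be well beyond bonded distances. The forecaster judged partner A a very reactive dipole with a small distortion cost. A strong orbital match should then keep the intrinsic barrier low. The methyl groups and the need to pyramidalize C6 should add something back. The forecaster concluded that long forming bonds, an open ring and a dipole only slightly bent should place the transition state early on the way to the product.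

Now for the structure a chemist would want to see. The optimised saddle point has a C4-C6 distance of 2.15 Å at the transition state. The forecast of 2.30 Å for C4-C6 came out 0.15 Å too long, which counts as a hit. The other new bond shows an N1-C7 distance of 2.62 Å. The forecast of 2.42 Å for N1-C7 came out 0.20 Å too short. The finished ring has a C4-C6 distance of 1.53 Å at the product end of the path and an N1-C7 distance of 1.48 Å.

How far have the bonds come at that point? By bond order is meant the Wiberg bond order in the IAO basis, by charge the IAO charge, at B3LYP-D3(BJ)/def2-SVP. The two new bonds stand with C4-C6 with a bond order of 0.33 at the transition state and N1-C7 with a bond order of 0.14. C4-C6 has made 34% of its change in bond order, and N1-C7 has made 15% of its change in bond order. On average the two forming bonds stand at 24% of their change in bond order. The blind forecast that the transition state would be early holds: the transition state is early. The bonds already present in the partners show C4-N3 with a bond order of 2.11 at the transition state, C6-C7 with a bond order of 1.46 and N3-N1 with a bond order of 1.53. The path runs in one stage, and along the path C4-C6 changes before N1-C7. The two new bonds give a synchronicity of 0.61 at the transition state. On the electrons, partner A has given up 0.16 e of charge at the transition state, and partner B has taken up 0.16 e of charge at the transition state.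

That leaves the energy bill. The setting, unless another is named: electronic energy, ωB97X-D/def2-TZVP//B3LYP-D3(BJ)/def2-SVP, the gas phase, with a barrier measured from the separated molecules. Reaching the saddle point takes 9.1 kcal/mol of electronic energy to distort partner A into its transition-state shape at B3LYP-D3(BJ)/def2-SVP in the gas phase. Partner B asks for 7.8 kcal/mol of electronic energy to distort partner B into its transition-state shape at B3LYP-D3(BJ)/def2-SVP in the gas phase. Against those two costs stands an electronic interaction energy of -16.8 kcal/mol between the two distorted partners at the transition state at B3LYP-D3(BJ)/def2-SVP in the gas phase. Over the whole step the calculation gives a reaction energy of -57.3 kcal/mol between the separate, relaxed molecules of the two sides, in electronic energy at ωB97X-D/def2-TZVP//B3LYP-D3(BJ)/def2-SVP in the gas phase. Last comes the climb itself. The barrier in electronic energy above the separated molecules in the gas phase, always with the saddle point and the minima on both sides as optimised at B3LYP-D3(BJ)/def2-SVP, comes to 3.8 kcal/mol at B3LYP-D3(BJ)/def2-TZVP, 2.7 kcal/mol at PBE0-D3(BJ)/def2-TZVP and 7.1 kcal/mol at ωB97X-D/def2-TZVP. The blind forecast of 12.0 kcal/mol for the barrier in electronic energy above the separated molecules at ωB97X-D/def2-TZVP//B3LYP-D3(BJ)/def2-SVP in the gas phase came out 4.9 kcal/mol too high.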